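`CC(=O)O/[CH:9]=[CH:5]/[CH2:4][N:8]=[N+:6]=[N-:2]`

An acetoxy group sits on C9, joined through its ester oxygen, and an azide chain sits on C4, joined through N8, in the reaction `CC(=O)O/[CH:9]=[CH:5]/[CH2:4][N:8]=[N+:6]=[N-:2]>>CC(=O)O[C@H:9]([CH:5]=[CH2:4])[N:2]=[N+:6]=[N-:8]`. The step drawn here, read from left to right, is a [3,3]-sigmatropic shift of an allylic azide (Winstein rearrangement). In the reactant, a chain of three carbons carries these two groups at its two ends. C9 and C5 share a double bond, drawn with the acetoxy group and C4 trans across it, and each of these two carbons holds one hydrogen. C4 is a methylene carbon, joined by single bonds to C5 and N8. C5, the middle carbon of the chain, bears nothing beyond its hydrogen. The azide runs N8, N6, N2, drawn with two double bonds, with a formal positive charge on N6 and a formal negative charge on N2. Neither molecule contains a ring. None of the bonds within the acetyl part of the ester changes. N2, the terminal nitrogen of the azide, is the atom that reaches C9: N2-C9 forms. At the other end of the azide, N8-C4 breaks. Along the carbon chain, C5-C9 drops to a single bond and C4-C5 rises to a double bond. In the product, C9 is a stereocentre bearing hydrogen, the ester oxygen, N2 and C5; C4 is a methylene end with no nitrogen on it; and the azide, still drawn with two double bonds, has its formal negative charge on N8. Counted from the reactant at its lowest located minimum: electronic energies, gas phase, geometries from B3LYP-D3(BJ)/def2-SVP throughout. +2.6 kcal/mol: by so much this step's barrier moves from B3LYP-D3(BJ)/def2-SVP, 23.8 kcal/mol, to ωB97M-V/def2-TZVP, 26.4 kcal/mol. Eight of ten of the 54 steps of its class computed alike show a move between +2.2 kcal/mol and +3.3 kcal/mol, with a median of +2.5 kcal/mol: this step lies inside that span. In eight of ten or more of these steps the class's median, added to the barrier at B3LYP-D3(BJ)/def2-SVP, gave the barrier at ωB97M-V/def2-TZVP to within 0.8 kcal/mol: on a next step of the class computed alike allow for that much. This step's own sum, 26.3 kcal/mol, misses its barrier at ωB97M-V/def2-TZVP by 0.1 kcal/mol: within the allowance; without the median added the miss is 2.6 kcal/mol; this step is one of the 54 steps counted.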